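`O=CC1(C=O)C[C:6](=[S:1])C1.C[C:5](=[O:10])[O:8][OH:9]`

The thiocarbonyl compound carries its sulfur S1 doubly bonded to C6, a member of a four-membered ring, and the ring carbon across from C6 bears two formyl groups. In the peracid, O9 carries the hydrogen H9 and is bonded to O8; O8 sits on C5, which also holds the carbonyl oxygen O10 and a methyl group. The reaction as drawn is `O=CC1(C=O)C[C:6](=[S:1])C1.C[C:5](=[O:10])[O:8][OH:9]>>O=CC1(C=O)C[C:6](=[S:1]=[O:9])C1.C[C:5]([OH:10])=[O:8]`. As drawn, from left to right, this step is an oxidation of a thiocarbonyl compound at sulfur to a sulfine (a thiocarbonyl oxide) by a peracid. Two bonds form, S1-O9 and H9-O10, and two break, O9-H9 and O9-O8. O9 passes to sulfur, and H9 passes to O10.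

How high is the barrier of this step? Which kind of energy does that number belong to, and from which zero is it counted? Here the level is ωB97M-V/def2-TZVP//B3LYP-D3(BJ)/def2-SVP in the gas phase, energies are told in electronic energy and a barrier is measured from the separated molecules, save where something else is named. For the bare saddle point the calculation finds a barrier of 17.7 kcal/mol at ωB97M-V/def2-TZVP//B3LYP-D3(BJ)/def2-SVP in the gas phase, in electronic energy, above the separated molecules.

Nuclear motion enters next. With the zero-point term in place, the step shows a barrier of 16.9 kcal/mol at ωB97M-V/def2-TZVP//B3LYP-D3(BJ)/def2-SVP in the gas phase, in electronic energy with zero-point energy, above the separated molecules. Enthalpy is the following kind, and here the step has a barrier of 17.1 kcal/mol at ωB97M-V/def2-TZVP//B3LYP-D3(BJ)/def2-SVP in the gas phase, in enthalpy, above the separated molecules.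

The free energy of activation is the Gibbs energy of the saddle point minus that of the starting point, the quantity that transition state theory places in the exponent of the rate constant. With every vibration treated as harmonic, the computed value is a barrier of 26.5 kcal/mol at ωB97M-V/def2-TZVP//B3LYP-D3(BJ)/def2-SVP in the gas phase, in free energy (harmonic, 1 atm), above the separated molecules. A further choice concerns the low modes, and the treatment after Grimme yields a barrier of 28.9 kcal/mol at ωB97M-V/def2-TZVP//B3LYP-D3(BJ)/def2-SVP in the gas phase, in free energy (low modes after Grimme, 1 atm), above the separated molecules. The standard state is the last choice on this line. For the molar standard state the harmonic treatment yields a barrier of 24.6 kcal/mol at ωB97M-V/def2-TZVP//B3LYP-D3(BJ)/def2-SVP in the gas phase, in free energy (harmonic, 1 M), above the separated molecules. The low-mode treatment there yields a barrier of 27.0 kcal/mol at ωB97M-V/def2-TZVP//B3LYP-D3(BJ)/def2-SVP in the gas phase, in free energy (low modes after Grimme, 1 M), above the separated molecules.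

From where is the barrier counted? Two partners offer two zeros: the separated molecules, and the complex they form at the reactant end of the path. Counted from the complex of the two partners the barrier in electronic energy at B3LYP-D3(BJ)/def2-SVP in the gas phase is 7.6 kcal/mol higher than counted from the separated molecules. Keep basis-set superposition in mind: with a double-zeta basis, partners that sit close use each other's basis functions, so the complex and the saddle point both come out a few kcal/mol too low relative to the separated molecules. The complex is a minimum of its own, and it now serves as the zero of the count.

From that minimum the step has a barrier of 22.7 kcal/mol at ωB97M-V/def2-TZVP//B3LYP-D3(BJ)/def2-SVP in the gas phase, in electronic energy, above the complex of the two partners. The same zero carries a barrier of 22.5 kcal/mol at ωB97M-V/def2-TZVP//B3LYP-D3(BJ)/def2-SVP in the gas phase, in free energy (harmonic, 1 M), above the complex of the two partners.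

The path ends on a reaction energy of -54.2 kcal/mol at ωB97M-V/def2-TZVP//B3LYP-D3(BJ)/def2-SVP in the gas phase, in electronic energy, between the minima at the two ends of the path. The same path shows a reaction energy of -45.7 kcal/mol at B3LYP-D3(BJ)/def2-SVP in the gas phase, in electronic energy, between the minima at the two ends of the path.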